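`C=[C:5]=[C:4](C)[C:9](=[O:7])[NH:6]C`

Student: How much does the barrier of this amide-to-ketene rearrangement move when the level of theory is changed?

Tutor: Let us begin with the bonds. N6-C5 forms and N6-C9 breaks; these are the two changes that the drawn structures demand. The reactant is `C=[C:5]=[C:4](C)[C:9](=[O:7])[NH:6]C`. In it N6 carries a methyl group and a hydrogen and is bonded to the carbonyl carbon C9, which in turn sits on C4. C4 bears a methyl group and is doubly bonded to C5, the central carbon of the allene unit. The product is `C=[C:5]([C:4](C)=[C:9]=[O:7])[NH:6]C`. There the methylamino group stands on C5. C4-C5 drops to a single bond, and C9-C4 rises to a double bond, so that C4, C9 and O7 are drawn as a ketene unit. The nitrogen thus moves from C9 across C4 to C5, and at the saddle point the reacting atoms N6, C9, C4 and C5 form a ring of four atoms.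

The saddle point and the minima on both sides of it were optimised at B3LYP-D3(BJ)/def2-SVP. Each other level is a single point on those geometries. That leaves several questions open. How high is the barrier? What does the dispersion term do to it? Which way, and how far, does each of the other levels shift it?

A convention comes before any energy: what follows is electronic energy at B3LYP-D3(BJ)/def2-SVP in the gas phase wherever nothing else is named, with each barrier counted from the minimum at the reactant end of the path.

The dispersion term is the first thing to look at: at B3LYP-D3(BJ)/def2-SVP, in electronic energy, the D3(BJ) dispersion term moves the barrier, counted from the minimum at the reactant end of the path, by 0.1 kcal/mol, which counts as about the same. Then come the two levels with another basis set. According to the calculation, going from B3LYP-D3(BJ)/def2-SVP to M06-2X/def2-TZVP//B3LYP-D3(BJ)/def2-SVP, in electronic energy in the gas phase, raises the barrier, counted from the minimum at the reactant end of the path, by 3.2 kcal/mol. Likewise, going from B3LYP-D3(BJ)/def2-SVP to ωB97M-V/def2-TZVP//B3LYP-D3(BJ)/def2-SVP, in electronic energy in the gas phase, raises the barrier, counted from the minimum at the reactant end of the path, by 1.6 kcal/mol.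

Now the barriers themselves, in that same order of levels. The calculation finds that the barrier in electronic energy above the minimum at the reactant end of the path in the gas phase, always with the saddle point and the minima on both sides as optimised at B3LYP-D3(BJ)/def2-SVP, comes to 37.5 kcal/mol at B3LYP-D3(BJ)/def2-SVP, 37.6 kcal/mol at B3LYP/def2-SVP, 40.7 kcal/mol at M06-2X/def2-TZVP and 39.0 kcal/mol at ωB97M-V/def2-TZVP.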